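What can be read off the drawing before any number is asked for? The reactant `[H]/N=[C:8](/C)[CH2:9][C:5](C)(C)[OH:1]` has a hydroxyl oxygen, O1, on the carbon C5, which also bears two methyl groups. C5 is bonded to the methylene carbon C9, and C9 is bonded to the imine carbon C8, which bears a methyl group and a double bond to a nitrogen that carries one hydrogen. The products are `C[C:5](C)=[CH2:9]` and `[H]/N=[C:8](/C)[OH:1]`. Setting the two sides next to each other gives the list of changes. C8-O1 forms. C9-C8 breaks. C5-O1 breaks. C5-C9 rises to a double bond. The four reacting atoms O1, C5, C9 and C8 make a ring of four atoms at the transition state.

What would one expect from this alone? The forecaster reasoned that a ring of four atoms gives the shifting oxygen poor orbital overlap, so that the barrier should be high. The forecaster thought that the nitrogen makes C8 electrophilic, so that the hydroxyl oxygen would attack it readily. The forecaster concluded that the new bond from oxygen to C8 should be more developed at the saddle point than the carbon-carbon bond to be broken. It reasoned that the oxygen would stand close to C8 while the carbon-carbon bond would be stretched only in part.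

The first thing that has to be known is the geometry of the saddle point. The calculation gives 1.66 Å for C8-O1 and 1.78 Å for C9-C8 and 2.03 Å for C5-O1 at the transition state. On the forming bond: the forecast of 1.85 Å for C8-O1 came out 0.19 Å too long. On the breaking carbon-carbon bond: the forecast of 1.95 Å for C9-C8 came out 0.17 Å too long.

Lengths of unlike bonds say little side by side; what is needed is a common scale. For what comes next, charges are IAO charges and bond orders are Wiberg bond orders in the IAO basis, at B3LYP-D3(BJ)/def2-SVP on the data set's geometries. How much bonding does each contact carry? The calculation gives a bond order of 0.61 for C8-O1 at the transition state and a bond order of 0.63 for C9-C8. For the other two bonds of the ring it gives a bond order of 0.30 for C5-O1 and a bond order of 1.22 for C5-C9. What share of its own change does each stand for? On the scale of bond order, C8-O1 stands at 57% of its change in bond order, and C9-C8 stands at 36% of its change in bond order. For the third bond, C5-O1 stands at 68% of its change in bond order. On the pair at C8: the blind forecast that C8-O1 would be further along than C9-C8 at the transition state holds: C8-O1 is further along than C9-C8 at the transition state. On the two breaking bonds: at the transition state, C9-C8 is less advanced than C5-O1. Where does the saddle point stand between the two sides? By the calculation, on average the three forming and breaking bonds stand at 54% of their change in bond order at the transition state, and this is a central transition state.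

Is charge separated within the ring? The calculation puts 0.24 e on C5 at the transition state and -0.59 e on O1. On the other two ring atoms it puts 0.33 e on C8 and -0.34 e on C9.

Only now the energies, and a convention has to be fixed for them: barriers are counted from the reactant as the data set optimised it on its own; unless something else is named they are given in electronic energy, in the gas phase, at B3LYP-D3/TZVP. The RGD1 data set reports no path followed from this saddle point at a DFT level; it assigned the saddle point to this reaction with a trained classifier; the energies, at B3LYP-D3/TZVP, are the set's own, and the bond orders and charges are ours, at B3LYP-D3(BJ)/def2-SVP on the set's geometries. How high is the climb? The calculation gives a barrier of 70.5 kcal/mol in electronic energy at B3LYP-D3/TZVP in the gas phase (above the reactant as the data set optimised it on its own). On that height: the blind forecast of 48.0 kcal/mol for the barrier in electronic energy at B3LYP-D3/TZVP in the gas phase (above the reactant as the data set optimised it on its own) came out 22.5 kcal/mol too low. How do the two sides compare? The calculation gives a reaction energy of 8.8 kcal/mol in electronic energy at B3LYP-D3/TZVP in the gas phase (between the molecules of the two sides, each as the data set optimised it on its own). For the way back, alkene and hydroxy imine joining again, the calculation gives a reverse barrier in electronic energy at B3LYP-D3/TZVP in the gas phase (above the separate products, each as the data set optimised it on its own) that comes to 61.7 kcal/mol.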